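Bonds to make in `[CH:1]#[N+:3][S-:2].c1coc([C:5]#[N:8])n1>>c1coc(-[c:5]2[s:2][n:3][cH:1][n:8]2)n1`: C1-N8 and S2-C5, and none is drawn as breaking. The step drawn here, read from left to right, is a 1,3-dipolar cycloaddition of a nitrile sulfide to a nitrile.

Note to self on the dipole, `[CH:1]#[N+:3][S-:2]`: C1 carries one hydrogen and a triple bond to N3, N3 carries the formal plus charge, and the terminal S2 carries the formal minus charge. The partner, `[N:8]#[C:5]c1ncco1`, is an oxazole ring with a cyano group, C5 triple-bonded to N8. C5 is attached to the ring carbon that lies between the ring oxygen and the ring nitrogen. Mind the orientation: the carbon end of the dipole goes to the cyano nitrogen, and the sulfur end goes to the cyano carbon.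

The product, `c1coc(-[c:5]2[n:8][cH:1][n:3][s:2]2)n1`, has a new five-membered ring made of S2, N3, C1, N8 and C5, and it carries no formal charges. C1-N3 and N8-C5, both triple in the reactants, are now ring bonds, drawn aromatic. In that ring, C1 still bears its hydrogen, C5 bears the oxazole ring, and S2 bears no substituent.

Electronic energies in the gas phase, barriers from the separated molecules; both levels on geometries from B3LYP-D3(BJ)/def2-SVP. From B3LYP-D3(BJ)/def2-SVP to ωB97M-V/def2-TZVP this step's barrier goes from 2.9 kcal/mol to 5.9 kcal/mol: by +3.0 kcal/mol. Of its class 35 steps are computed alike: for them that move has a median of +3.6 kcal/mol, and eight of ten lie between +2.7 kcal/mol and +4.1 kcal/mol: this step lies inside that span. The rule to carry over to a next step of this class computed alike: barrier at B3LYP-D3(BJ)/def2-SVP plus the class's median gives the barrier at ωB97M-V/def2-TZVP, within 0.9 kcal/mol for eight of ten or more of the steps counted. If nothing is added, this step's barrier at B3LYP-D3(BJ)/def2-SVP is 3.0 kcal/mol off the one at ωB97M-V/def2-TZVP; with the median added the sum reads 6.5 kcal/mol and misses by 0.6 kcal/mol: within the allowance. This step is itself among the 35 steps counted.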